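What did the forecaster have in front of it? The structures, the bonds that change, the level and the medium. It had no energy, no length and no bond order from the calculation. I start from the same place. The step as drawn is this: `C[C:9]1=[C:1](c2ccncc2)[N:8](C)[C:6](=[O:5])[C:7]1=O>>C[C:9](/[C:1](c1ccncc1)=[N:8]/C)=[C:7]=O.[C-:6]#[O+:5]`. The step drawn here, read from left to right, is a loss of carbon monoxide from a pyrrole-2,3-dione to an imidoylketene.

I read the left side. The ring has five atoms: N8, C1, C9, C7 and C6. C6 carries O5 as a carbonyl group. C7 carries a second carbonyl oxygen. So the ring holds two adjacent carbonyl carbons. C9 bears a methyl group, N8 bears another, and C1 bears the pyridine ring. C9-C1 is the double bond of the ring.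

Now the right side. Two bonds break: N8-C6 and C6-C7. That frees C6 with O5 as carbon monoxide, and C6-O5 is drawn as a triple bond there. The four remaining ring atoms form an open chain. N8-C1 rises to a double bond, so the chain has an imine at that end. C7-C9 rises to a double bond, so C7 becomes the central carbon of a ketene. C9-C1 drops to a single bond. I commit to that bookkeeping and move on.

Now the forecaster's line of thought. The forecaster reasoned that C6-C7 joins two carbonyl carbons and should be long and weak. It reasoned that this bond should be well broken at the saddle point. The forecaster judged N8-C6 to be an amide bond stabilised by the nitrogen lone pair. It expected that bond to stay only modestly stretched at the saddle point. The forecaster guessed a length for each bond on that reasoning. It reasoned that one bond would be largely broken and the other mostly intact. The forecaster concluded that the saddle point should sit between reactant and product geometry. The forecaster judged the transition state central. The forecaster thought that losing carbon monoxide here should need strong heating. It reasoned that a stable ring would be traded for a reactive ketene and a diatomic. The forecaster guessed a barrier from that.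

Energies come now. The level is ωB97M-V/def2-TZVP//B3LYP-D3(BJ)/def2-SVP in the gas phase and the energies are given in enthalpy, unless something else is named; a barrier is counted from the reactant at its lowest located minimum. For the two sides of the step, the calculation reports a reaction energy in enthalpy between the separate, relaxed molecules of the two sides at ωB97M-V/def2-TZVP//B3LYP-D3(BJ)/def2-SVP in the gas phase that comes to 28.6 kcal/mol. Now the climb to the saddle point. The calculation gives a 44.6 kcal/mol barrier in enthalpy above the reactant at its lowest located minimum at ωB97M-V/def2-TZVP//B3LYP-D3(BJ)/def2-SVP in the gas phase. The blind forecast of 33.0 kcal/mol for the barrier in enthalpy above the reactant at its lowest located minimum at ωB97M-V/def2-TZVP//B3LYP-D3(BJ)/def2-SVP in the gas phase came out 11.6 kcal/mol too low.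

I go to the geometry, one breaking bond at a time. The ring starts with N8-C6 at 1.39 Å at the reactant end of the path. The saddle point has N8-C6 at 2.11 Å at the transition state. The forecast of 1.65 Å for N8-C6 came out 0.46 Å too short.

Now the other breaking bond. The same ring holds C6-C7 at 1.56 Å at the reactant end of the path. The transition state carries C6-C7 at 2.28 Å at the transition state. The forecast of 2.10 Å for C6-C7 came out 0.18 Å too short.

Next, the electrons. Bond orders are Wiberg bond orders in the IAO basis and charges are IAO charges, at B3LYP-D3(BJ)/def2-SVP. Three atoms carry the charge story, and I take each at both points. The departing carbon has 0.37 e on C6 at the reactant end of the path and 0.18 e on C6 at the transition state. The nitrogen has -0.17 e on N8 at the reactant end of the path and -0.23 e on N8 at the transition state. The future ketene carbon has 0.30 e on C7 at the reactant end of the path and 0.43 e on C7 at the transition state.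

Now the bonds of the products. The saddle point shows N8-C1 with a bond order of 1.68 at the transition state, C6-O5 with a bond order of 2.33 and C7-C9 with a bond order of 1.49. The drawn ring double bond appears as C9-C1 with a bond order of 1.14.

What of the two breaking bonds? The bond order of N8-C6 at the transition state, 0.30, is larger than that of C6-C7, 0.23. N8-C6 stands at 75% of its change in bond order at the transition state. C6-C7 stands at 73% of its change in bond order. How does the path run? Along the path the bonds change in one stage. On average the two breaking bonds stand at 74% of their change in bond order at the transition state. The blind forecast that the transition state would be central does not hold: the transition state is late.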